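I start from the step as drawn: `FC(F)[CH2:4][OH:6].COC(=O)c1ccc([CH:8]=[O:2])cc1>>FC(F)[CH:4]=[O:6].COC(=O)c1ccc([CH2:8][OH:2])cc1`. The step drawn here, read from left to right, is an uncatalysed transfer of two hydrogens from an alcohol to a carbonyl group. The forecaster reasoned that no metal or base stood by to assist, so the barrier should be high. I note that and go on to the atoms. Partner A is `[OH:6][CH2:4]C(F)F`, which bears H6, C4, H4 and O6, and partner B is `COC(=O)c1ccc([CH:8]=[O:2])cc1`, which bears O2 and C8.

On partner A, C4 carries the difluoromethyl group, H4, a second hydrogen and the hydroxyl group with O6 and H6. On partner B, C8 is the aldehyde carbon, double-bonded to O2, and it sits on a benzene ring. The methyl ester group stands para to it. I count what must change. Two bonds form: H4-C8 and H6-O2. Two bonds break: H4-C4 and O6-H6. C4-O6 rises to a double bond. C8-O2 drops to a single bond. So H4 travels from carbon to carbon, and H6 travels from oxygen to oxygen.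

Next, the substituents. The forecaster judged that the difluoromethyl group would make H4 harder to release. It reasoned that the ester group would make C8 a good electrophile. The forecaster expected the whole step to be uphill, because a conjugated aryl aldehyde would give way to a fluorinated aldehyde. The forecaster concluded that an uphill transfer should have a late transition state. H4-C8 should then be substantially formed, and H6-O2 should be short.

Now I turn to the calculation. First I want the saddle point itself. The optimised structure has a single imaginary frequency of 1278i cm-1. The path runs in one stage.

Energies come next. Energies are given in electronic energy at ωB97M-V/def2-TZVP//B3LYP-D3(BJ)/def2-SVP in the gas phase and a barrier is counted from the separated molecules, unless something else is named. I settle the two ends of the reaction first, and the calculation brings a reaction energy of 10.3 kcal/mol between the separate, relaxed molecules of the two sides, in electronic energy at ωB97M-V/def2-TZVP//B3LYP-D3(BJ)/def2-SVP in the gas phase. How high is the pass between them? With the saddle point and the minima on both sides kept as optimised at B3LYP-D3(BJ)/def2-SVP, the barrier in electronic energy above the separated molecules in the gas phase comes to 24.4 kcal/mol at B3LYP-D3(BJ)/def2-SVP, 33.2 kcal/mol at M06-2X/6-311+G(d,p), 31.6 kcal/mol at M06-2X/6-31G(d), 33.3 kcal/mol at ωB97X-D/6-311+G(d,p) and 33.8 kcal/mol at ωB97M-V/def2-TZVP. The blind forecast of 41.0 kcal/mol for the barrier in electronic energy above the separated molecules at ωB97M-V/def2-TZVP//B3LYP-D3(BJ)/def2-SVP in the gas phase lies 7.2 kcal/mol over the calculated value.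

Now the geometry, beginning at the carbon end. The reference for the finished bond is an H4-C8 distance of 1.11 Å at the product end of the path. Against it stands an H4-C8 distance of 1.37 Å at the transition state. The forecast of 1.33 Å for H4-C8 is 0.04 Å shorter than the calculated value and counts as a hit.

I move to the oxygen end. Here the finished bond has an H6-O2 distance of 0.97 Å at the product end of the path. The calculation places the moving hydrogen at an H6-O2 distance of 1.11 Å at the transition state. On this distance, the forecast of 1.15 Å for H6-O2 is 0.04 Å longer than the calculated value and counts as a hit.

The two bonds that break remain to be read. They start with an H4-C4 distance of 1.11 Å at the reactant end of the path and an O6-H6 distance of 0.98 Å. They then stand at an H4-C4 distance of 1.33 Å at the transition state and an O6-H6 distance of 1.30 Å.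

For a common scale I need bond orders and charges. By bond order is meant the Wiberg bond order in the IAO basis, by charge the IAO charge, at B3LYP-D3(BJ)/def2-SVP. Does charge pass from one molecule to the other? Partner A has given up 0.16 e of charge at the transition state, and partner B has taken up 0.16 e of charge at the transition state.

Now the bonds to hydrogen. The bond order of H6-O2 at the transition state, 0.53, is larger than that of H4-C8, 0.45. The bond order of O6-H6 at the transition state, 0.34, is smaller than that of H4-C4, 0.47. The two carbon-oxygen bonds of the reacting groups show a bond order of 1.36 for C4-O6 at the transition state and a bond order of 1.26 for C8-O2.

How far has each hydrogen's pair of bonds come? I start with H4. H4-C8 has made 48% of its change in bond order, and H4-C4 has made 50% of its change in bond order. H4-C4 and H4-C8 are about equally far along at the transition state. Then H6. H6-O2 has made 60% of its change in bond order at the transition state, and O6-H6 has made 59% of its change in bond order. At the transition state, H6-O2 and O6-H6 are about equally far along. One figure remains. On average the four forming and breaking bonds stand at 54% of their change in bond order at the transition state. The blind forecast that the transition state would be late does not hold: the saddle point is central.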